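A: The forecaster could see the drawn structures, the list of bonds that change and the kind of quantities asked for. It could see no number of the calculation. The reactant is `C[C:9](C)(C)[C:2](=O)[O:6][CH:1]=O`, and the products are `C[C:9](C)(C)[CH:1]=O` and `O=[C:2]=[O:6]`.

B: Read the bonds off for me.

A: In the reactant C9 is bonded to C2, C2 to O6, and O6 to C1. In the products C9 is bonded to C1. So C9-C1 forms, C9-C2 breaks and C1-O6 breaks. The reacting atoms form a ring of four atoms at the transition state.

B: What did the forecaster make of that ring for the barrier?

A: The forecaster reasoned that a four-centre arrangement would be costly, since a saturated carbon would have to keep partial bonds to two centres at once. It thought that the tertiary alkyl carbon would support positive character at the migrating centre. It also expected the release of a very stable small molecule to supply a pull. The forecaster judged the orbital geometry to be poor, so it expected a high barrier all the same.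

B: And the geometry?

A: The forecaster expected C1-O6 to be stretched but not gone, since it pictured the oxygen as helping to keep the departing fragment in place. It expected C9-C2 to be the longer of the two breaking bonds. The forecaster thought that breaking and making would be roughly balanced, and it expected the departing fragment to be only partly linear. It therefore guessed a central transition state.

B: Then whose numbers do we hold this against?

A: That has to be said in full.

The saddle point and the energies are the RGD1 data set's: electronic energies at B3LYP-D3/TZVP in the gas phase, each side as the set optimised it, each molecule on its own. The set assigned the saddle point to this reaction with a trained classifier and reports no path followed from it at a DFT level. Bond orders (Wiberg, IAO basis) and IAO charges are ours, at B3LYP-D3(BJ)/def2-SVP on the set's geometries.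

B: Begin with the carbon that changes partners. What does C9 look like at the saddle point?

A: The optimised structure has a C9-C2 distance of 2.22 Å at the transition state. For that bond, the forecast of 2.15 Å for C9-C2 came out 0.07 Å too short, which counts as a hit.

B: And its new partner?

A: C9-C1 at the transition state, 2.21 Å, and C9-C2, 2.22 Å, are about the same.

B: Now the carbon-oxygen bond of the formyl end.

A: The calculation finds a C1-O6 distance of 1.76 Å at the transition state. Here the forecast of 1.95 Å for C1-O6 came out 0.19 Å too long.

B: Lengths are one thing. What do the bond orders give for the two breaking bonds?

A: The bond order of C9-C2 at the transition state, 0.34, is smaller than that of C1-O6, 0.42. The bond inside the departing fragment shows a bond order of 1.42 for C2-O6 at the transition state.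

B: How far has each bond come in its own change?

A: For the breaking bonds, C9-C2 has made 64% of its change in bond order, and C1-O6 has made 62% of its change in bond order. For the forming bond, C9-C1 has made 32% of its change in bond order. By this measure breaking runs ahead of making, where the forecaster had expected the two to be roughly balanced.

B: Is there a statement on the forming bond against C1-O6?

A: Yes: at the transition state, C9-C1 is less advanced than C1-O6.

B: And over all three?

A: On average the three forming and breaking bonds stand at 53% of their change in bond order at the transition state, with a synchronicity of 0.80 at the transition state. On the position of the saddle point, the blind forecast that the transition state would be central holds: the saddle point is central.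

B: Energies, then. What separates the two sides?

A: The computed balance is a reaction energy of -9.9 kcal/mol.

B: And the way back?

A: The back reaction meets a reverse barrier above the separate products that comes to 85.8 kcal/mol.

B: Which leaves the forward climb.

A: The saddle point stands at a barrier of 75.9 kcal/mol above the reactant. The blind forecast of 55.0 kcal/mol for the barrier came out 20.9 kcal/mol too low.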